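Two partners enter this case, and the discussion begins with their substituents. In `C/[N+:2]([CH2-:7])=[CH:1]\c1ccc([N+](=O)[O-])cc1` the carbon C1 carries one hydrogen and a phenyl ring with a nitro group opposite the point of attachment. C1 is bonded to N2, which bears a methyl group and the formal positive charge. The remaining neighbour of N2, C7, is a methylene end with the formal negative charge. In `FC(F)(F)[C:4]#[CH:9]` the terminal carbon C9 carries one hydrogen, while C4 carries the trifluoromethyl group, and a triple bond joins these two carbons.

The step as drawn pairs these atoms in a definite way: `C/[N+:2]([CH2-:7])=[CH:1]\c1ccc([N+](=O)[O-])cc1.FC(F)(F)[C:4]#[CH:9]>>C[N:2]1[CH2:7][C:4](C(F)(F)F)=[CH:9][C@@H:1]1c1ccc([N+](=O)[O-])cc1`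

The step drawn here, read from left to right, is a 1,3-dipolar cycloaddition of an azomethine ylide to an alkyne.

Reading the labels across the arrow, two bonds form, C1-C9 and C7-C4. C1 thus ends up bonded to the carbon that bears a hydrogen, and C7 to the carbon that bears the trifluoromethyl group. C9-C4, a triple bond on the left, is drawn as a double bond on the right, and the C1-N2 double bond becomes a single bond. The methyl group on N2, the nitro-substituted ring on C1 and the trifluoromethyl group on C4 all stay in place across the arrow. The product contains a five-membered ring with one nitrogen atom in it.

The structures leave three matters open: the place of the transition state along the path, its height, and the separations of the reacting carbons. The discussion takes them in that order, following the path from the reactant end to the product end. Two conventions apply from here on. The setting, unless another is named: electronic energy, B3LYP-D3(BJ)/def2-SVP, the gas phase; a barrier is measured from the complex of the two partners. In addition, bond orders are Wiberg bond orders in the IAO basis.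

Where does the transition state lie? The transition state lies at 22% of the stretch of the path in which the bonds change. Early or late is judged here by the bond orders: on average the two forming bonds have come 15% of their way at the transition state (early under 40%, late over 60%), which makes it early; the place on the way, in per cent of the stretch, is a second measure.

How high is the barrier? The calculation gives a barrier above the complex of the two partners, in electronic energy at B3LYP-D3(BJ)/def2-SVP in the gas phase that comes to 1.9 kcal/mol. Beside it stands a barrier above the complex of the two partners, in electronic energy at ωB97M-V/def2-TZVP//B3LYP-D3(BJ)/def2-SVP in the gas phase that comes to 1.5 kcal/mol. The path has a single stage.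

How far apart do C1 and C9 stand on the path, and C7 and C4? 25% of the way along the stretch of the path in which the bonds change the electronic energy at B3LYP-D3(BJ)/def2-SVP in the gas phase lies 1.8 kcal/mol above the complex of the two partners; C1-C9 measures 2.52 Å (bond order 0.19), C7-C4 measures 2.43 Å (0.20).

Turn once more to C1-C9 and C7-C4. 100% of the way along that stretch the energy lies at -57.0 kcal/mol; C1-C9 measures 1.59 Å (bond order 0.95), C7-C4 measures 1.54 Å (0.96). The path goes on beyond the point at 100% of that stretch: the energy there is still 20.2 kcal/mol above the minimum at the product end of the path. For the whole step, the calculation finds a reaction energy between the minima at the two ends of the path, in electronic energy at B3LYP-D3(BJ)/def2-SVP in the gas phase that comes to -77.2 kcal/mol.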